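The forecaster saw the structures, the bonds that change, the level and the medium. It saw no number from the calculation. I start where it started: `N#CC[C:9]1=[C:3](C#N)[C:8](=[O:6])[C:4](=[O:10])[O:5]1>>N#CC[C:9]([C:3](C#N)=[C:8]=[O:6])=[O:5].[C-:4]#[O+:10]`

The step drawn here, read from left to right, is a loss of carbon monoxide from a furan-2,3-dione to an alpha-oxoketene.

I read the left side with care. The ring has five atoms: O5, C4, C8, C3 and C9. C4 carries O10 and C8 carries O6, both as carbonyl oxygens. C3 bears the cyano group. C9 bears the cyanomethyl group. Two bonds break, O5-C4 and C4-C8, and both of them sit at C4. So C4 leaves the ring with O10 as carbon monoxide.

The rest has to rearrange. O5-C9 rises to a double bond. C8-C3 rises to a double bond. C3-C9 drops to a single bond. In the leaving carbon monoxide, C4-O10 rises to a triple bond. C8 becomes the ketene carbon. The right side has two pieces: a chain with O5 on C9 and O6 on C8, and the small molecule made of C4 and O10. I commit to that map before I touch any number.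

Now the forecaster's reasoning. The forecaster reasoned that C4-C8 should already be weak between two carbonyl carbons. It expected that bond to stretch strongly at the transition state because C8 could then relax toward a linear ketene. It thought O5-C4 would keep its ester-like conjugation until late. It expected that carbon-oxygen bond to be only moderately stretched at the transition state. The forecaster reasoned that the cyano group on C3 should steady the incipient ketene. It argued that the extra pi system in the product should help too. It judged that a strong bond framework should still resist. It guessed one figure for the barrier and one for each breaking bond. It pictured a saddle point sitting central along the path.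

Now the calculation. The setting, unless another is named: electronic energy, ωB97M-V/def2-TZVP//B3LYP-D3(BJ)/def2-SVP, the gas phase, with a barrier measured from the minimum at the reactant end of the path.

How high is the climb? The step needs a barrier of 23.9 kcal/mol at ωB97M-V/def2-TZVP//B3LYP-D3(BJ)/def2-SVP in the gas phase, in electronic energy, above the minimum at the reactant end of the path. The blind forecast of 32.0 kcal/mol for the barrier in electronic energy above the minimum at the reactant end of the path at ωB97M-V/def2-TZVP//B3LYP-D3(BJ)/def2-SVP in the gas phase turned out 8.1 kcal/mol too high. For the whole step I note a reaction energy of 9.3 kcal/mol at ωB97M-V/def2-TZVP//B3LYP-D3(BJ)/def2-SVP in the gas phase, in electronic energy, between the minima at the two ends of the path.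

Next I want the geometry. The ring has an O5-C4 distance of 1.41 Å at the reactant end of the path and a C4-C8 distance of 1.56 Å. I turn to the transition state. Next comes an O5-C4 distance of 2.18 Å at the transition state. The forecast of 1.58 Å for O5-C4 turned out 0.60 Å too short. Beside it stands a C4-C8 distance of 2.08 Å. The forecast of 2.05 Å for C4-C8 turned out 0.03 Å too short, which counts as a hit.

What kind of saddle point is this? The optimised structure has a single imaginary frequency of 184i cm-1. Of the stretching of the two breaking bonds in the imaginary mode, C4-C8 makes up 68%.

I need a scale for electrons and bonds now. Charges are IAO charges and bond orders are Wiberg bond orders in the IAO basis, at B3LYP-D3(BJ)/def2-SVP.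

Where does the charge sit? The calculation sets 0.47 e on C4 at the reactant end of the path against 0.28 e on C4 at the transition state. For C8 I place 0.31 e on C8 at the reactant end of the path beside 0.45 e on C8 at the transition state. For the ring oxygen I place -0.29 e on O5 at the reactant end of the path beside -0.38 e on O5 at the transition state.

What of the bonds that stay? Around the old ring double bond I find a bond order of 1.12 for C3-C9 and a bond order of 1.69 for O5-C9. Toward the ketene I find a bond order of 1.35 for C8-C3 and a bond order of 2.02 for C8-O6. The leaving carbon monoxide has a bond order of 2.45 for C4-O10.

How far have the two breaking bonds come? The bond order of C4-C8 at the transition state, 0.35, is larger than that of O5-C4, 0.18. At the transition state, C4-C8 is less advanced than O5-C4. O5-C4 stands at 81% of its change in bond order at the transition state, and C4-C8 stands at 59% of its change in bond order. Along the path O5-C4 changes before C4-C8. The path runs in one stage. The two breaking bonds have made 70% of their change in bond order on average at the transition state. The blind forecast that the transition state would be central does not hold: the saddle point is late.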